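A: Start with the bridgeheads of `CN(C)C(=O)[C@@]1(C)C[C@:5]2(C)[N:7]=[N:8][C@H:3]1[N:9]=[N:2]2`. C5 carries a methyl group and C3 a single hydrogen. Next to C3 stands a quaternary carbon that bears a methyl group and the dimethylamide group, and a methylene links that carbon to C5.

B: What else joins C5 and C3?

A: Two bridges of two nitrogens each. One runs from C5 through N7 and N8 to C3, the other from C5 through N2 and N9 to C3, and each is drawn with a nitrogen-nitrogen double bond. With the carbon bridge, that makes three two-atom bridges between the same two bridgeheads, so any two of them close a six-membered ring.

B: Which bridge leaves?

A: The reaction as drawn is `CN(C)C(=O)[C@@]1(C)C[C@:5]2(C)[N:7]=[N:8][C@H:3]1[N:9]=[N:2]2>>CN(C)C(=O)[C@@]1(C)C[C:5](C)=[N:7][N:8]=[CH:3]1.[N:9]#[N:2]`. The bridge of N2 and N9 departs as `N#N`.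

B: Walk me through the bonds at each bridgehead.

A: Six bonds change. Two break and none forms as a new link, and the other four change order. At C5, the C5-N2 bond breaks, and at C3, the N9-C3 bond breaks, in the same step. N2-N9 rises to a triple bond. The two bridgehead carbons stay attached to the remaining bridge, where C5-N7 and C3-N8 each rise to a double bond and N8-N7 drops to a single bond.

B: What remains of the bicycle?

A: The product `C[C:5]1=[N:7][N:8]=[CH:3][C@@](C)(C(=O)N(C)C)C1` has one six-membered ring: C5, N7, N8, C3, the quaternary carbon and the methylene. C5 still bears its methyl group and C3 its hydrogen. The quaternary carbon still carries the dimethylamide group, and it is the one stereocentre left as drawn.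

B: How high is this step?

A: No structure was relaxed in a solvent: each number there rests on single points at the gas-phase geometries and is set against the gas phase; energies are electronic, at B3LYP-D3(BJ)/def2-SVP, the barrier counted from the minimum at the reactant end of the path; 0.5 kcal/mol or less counts as about the same. For the loss of the bridge, the calculation gives a barrier of 9.6 kcal/mol in the gas phase.

B: Acetonitrile lowers the barrier by 0.1 kcal/mol in the conductor-like model and raises it by 0.2 kcal/mol in SMD: both count as about the same as in the gas phase.

A: Toluene lowers the barrier by 0.1 kcal/mol in the conductor-like model and leaves it unchanged to the tenth of a kcal/mol in SMD: both count as about the same as in the gas phase.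

B: In the conductor-like model the barrier comes out about the same in acetonitrile and in toluene: 0.0 kcal/mol apart.

A: Charges are IAO charges.

B: The labelled atoms are the bridgehead carbons C3 and C5 and the four bridge nitrogens N2, N7, N8 and N9; at them C5-N2 and N9-C3 break, N2-N9 rises to a triple bond, C5-N7 and C3-N8 rise to double bonds, and N8-N7 drops to a single bond.

A: At the transition state the labelled atoms bear about as much charge, signs aside, as at the reactant end of the path. Take 100 steps computed alike whose labelled atoms bear about as much charge, signs aside, at the transition state: acetonitrile in the conductor-like model lowers the barrier in 47 of them, leaves it about the same in 35 and raises it in 18; this step is among the 35 with about the same barrier; in SMD acetonitrile leaves this step's barrier about the same.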